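On the left of `CC(C)/[N:9]=[C:1](\C)[N-:2][N+:3]#[C:6]c1cc(F)cc(F)c1>>CC(C)[n:9]1[c:1](C)[n:2][n:3][c:6]1-c1cc(F)cc(F)c1`, an isopropyl group sits on N9, a methyl group on C1 and a difluorophenyl group on C6. N2 carries a formal negative charge and N3 a formal positive charge. N9 and C6 stand at the two ends of an open chain, with C1, N2 and N3 between them.

Which bonds have to change? C6-N9 forms. C1-N9 drops to a single bond, N3-C6 drops from a triple to a double bond, and N2-C1 rises to a double bond. The right-hand side is a five-membered ring that keeps all three groups. As drawn, from left to right, this step is a ring closure of an N-imidoyl nitrile imine to a 4H-1,2,4-triazole.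

How high is the barrier to this closure where the structures themselves were found? The saddle point and the minima on both sides were optimised at B3LYP-D3(BJ)/def2-SVP, and every other level here is a single point on those geometries. Energies are given in electronic energy at B3LYP-D3(BJ)/def2-SVP in the gas phase and a barrier is counted from the reactant at its lowest located minimum, unless something else is named. The closure costs a barrier of 4.1 kcal/mol at B3LYP-D3(BJ)/def2-SVP in the gas phase, in electronic energy, above the reactant at its lowest located minimum.

Where does the product lie? The calculation finds a reaction energy of -53.8 kcal/mol at B3LYP-D3(BJ)/def2-SVP in the gas phase, in electronic energy, between the reactant and the product, each at its lowest located minimum.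

What does the same functional give on another basis set? The level to take up is B3LYP-D3(BJ)/6-31G(d). For the closure it has a barrier of 3.0 kcal/mol at B3LYP-D3(BJ)/6-31G(d)//B3LYP-D3(BJ)/def2-SVP in the gas phase, in electronic energy, above the reactant at its lowest located minimum. The step as a whole comes out with a reaction energy of -56.1 kcal/mol at B3LYP-D3(BJ)/6-31G(d)//B3LYP-D3(BJ)/def2-SVP in the gas phase, in electronic energy, between the reactant and the product, each at its lowest located minimum. From B3LYP-D3(BJ)/def2-SVP to B3LYP-D3(BJ)/6-31G(d)//B3LYP-D3(BJ)/def2-SVP the barrier, counted from the reactant at its lowest located minimum, falls by 1.1 kcal/mol; both barriers are in electronic energy in the gas phase.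

What of a second functional, on that basis set and then on another? With M06-2X/6-31G(d) the closure has a barrier of 5.1 kcal/mol at M06-2X/6-31G(d)//B3LYP-D3(BJ)/def2-SVP in the gas phase, in electronic energy, above the reactant at its lowest located minimum. The whole step carries a reaction energy of -61.5 kcal/mol at M06-2X/6-31G(d)//B3LYP-D3(BJ)/def2-SVP in the gas phase, in electronic energy, between the reactant and the product, each at its lowest located minimum.

And with M06-2X/def2-TZVP? Here the closure has a barrier of 5.9 kcal/mol at M06-2X/def2-TZVP//B3LYP-D3(BJ)/def2-SVP in the gas phase, in electronic energy, above the reactant at its lowest located minimum. For the whole step there stands a reaction energy of -58.1 kcal/mol at M06-2X/def2-TZVP//B3LYP-D3(BJ)/def2-SVP in the gas phase, in electronic energy, between the reactant and the product, each at its lowest located minimum. From B3LYP-D3(BJ)/def2-SVP to M06-2X/def2-TZVP//B3LYP-D3(BJ)/def2-SVP the barrier, counted from the reactant at its lowest located minimum, rises by 1.8 kcal/mol; both barriers are in electronic energy in the gas phase.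

Two levels remain, and the next question is what ωB97X-D/def2-TZVP gives. The calculation arrives at a barrier of 4.3 kcal/mol at ωB97X-D/def2-TZVP//B3LYP-D3(BJ)/def2-SVP in the gas phase, in electronic energy, above the reactant at its lowest located minimum. Beside it stands a reaction energy of -60.9 kcal/mol at ωB97X-D/def2-TZVP//B3LYP-D3(BJ)/def2-SVP in the gas phase, in electronic energy, between the reactant and the product, each at its lowest located minimum. From B3LYP-D3(BJ)/def2-SVP to ωB97X-D/def2-TZVP//B3LYP-D3(BJ)/def2-SVP the barrier, counted from the reactant at its lowest located minimum, moves by 0.2 kcal/mol: the two values count as about the same; both barriers are in electronic energy in the gas phase.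

What, finally, does ωB97M-V/def2-TZVP give? The closure here has a barrier of 3.6 kcal/mol at ωB97M-V/def2-TZVP//B3LYP-D3(BJ)/def2-SVP in the gas phase, in electronic energy, above the reactant at its lowest located minimum. The whole step comes with a reaction energy of -62.3 kcal/mol at ωB97M-V/def2-TZVP//B3LYP-D3(BJ)/def2-SVP in the gas phase, in electronic energy, between the reactant and the product, each at its lowest located minimum. From B3LYP-D3(BJ)/def2-SVP to ωB97M-V/def2-TZVP//B3LYP-D3(BJ)/def2-SVP the barrier, counted from the reactant at its lowest located minimum, moves by 0.5 kcal/mol: the two values count as about the same; both barriers are in electronic energy in the gas phase.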